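`CS[C:1]([O:9][C@@H:8](CC1OCCO1)[CH2:6]C)=[S:7]>>C/[CH:6]=[CH:8]/CC1OCCO1.CS[C:1](=[O:9])[SH:7]`

`CS[C:1]([O:9][C@@H:8](CC(F)(F)F)[CH2:6]C)=[S:7]>>C/[CH:6]=[CH:8]/CC(F)(F)F.CS[C:1](=[O:9])[SH:7]`

The two reactions drawn here belong to one class: read from left to right, each is a Chugaev elimination.

One change separates the two reactants: the 1,3-dioxolan-2-yl member has a 1,3-dioxolan-2-yl group where the trifluoromethyl member has a trifluoromethyl group. Everything else in the drawings is shared. Each reactant is a xanthate ester of a secondary alcohol: O9 ties C8 to the thiocarbonyl carbon C1, which also bears S7 as its double-bonded sulfur and a methylthio group. C8 has two carbon neighbours. One is C6, the methylene of an ethyl group, and C6 holds the hydrogen H6 that moves. The other is a methylene carbon, and that carbon carries the changed group. The group therefore stands next to C8, an atom that gives up a bond, and is attached to no reacting atom itself. In the 1,3-dioxolan-2-yl member it is a five-membered ring with two oxygens, joined through the carbon between them; in the trifluoromethyl member it is a carbon with three fluorines.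

In both reactions H6-S7 forms, while H6-C6 and C8-O9 break. C6-C8 rises to a double bond, O9-C1 rises to a double bond and C1-S7 drops to a single bond. The reacting atoms form a ring of six atoms at the transition state: S7, C1, O9, C8, C6 and H6. One product is a trans alkene with a methyl group on C6 and the methylene bearing the changed group on C8. The other is a methyl dithiocarbonate with the former H6 on S7, the same in both reactions.

Each structure is optimised at B3LYP-D3(BJ)/def2-SVP, and the harmonic frequencies are computed on it at the same level; the zero of both barriers is the reactant at its lowest located minimum; which barrier is the lower is said only for gaps over 1.0 kcal/mol; every barrier below is computed at B3LYP-D3(BJ)/def2-SVP in the gas phase; zero-point-corrected means that the zero-point energy of the harmonic vibrations is added to the electronic energy.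

The 1,3-dioxolan-2-yl member's barrier stands at 36.7 kcal/mol and the trifluoromethyl member's at 38.4 kcal/mol in electronic energy: the two lie 1.7 kcal/mol apart, and the 1,3-dioxolan-2-yl member has the lower barrier.

In the zero-point-corrected energy, the 1,3-dioxolan-2-yl member has a barrier of 32.2 kcal/mol and the trifluoromethyl member one of 33.9 kcal/mol; between the two lies a gap of 1.7 kcal/mol, the 1,3-dioxolan-2-yl member being the lower.

From electronic energy to the zero-point-corrected energy the 1,3-dioxolan-2-yl member's barrier moves by -4.5 kcal/mol and the trifluoromethyl member's by -4.5 kcal/mol: taken as the trifluoromethyl member's barrier less the 1,3-dioxolan-2-yl member's, the gap is +1.7 kcal/mol before the change and after, the same to the tenth.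

Taking the counted pairs of the class together, 119 pairs of 134 reactions, barriers move by 4.5 kcal/mol in the median, gaps by 0.3 kcal/mol, each taken without its sign; in eight of ten pairs the gap moves by 0.7 kcal/mol at most; where the gap is called in electronic energy, in 86 pairs, the order holds in the zero-point-corrected energy in 79, turns in none and is too close to call in 7; this pair is among those counted.

If a further pair of this class is in question, carry the gap over from electronic energy to the zero-point-corrected energy unchanged and allow 0.7 kcal/mol, which covers eight cases of ten; a single barrier is another matter: its median move, 4.5 kcal/mol, is at least twice the gap's, 0.3 kcal/mol; these numbers leave aside how near the harmonic treatment comes to the truth.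

This pair's own move of the gap, 0.0 kcal/mol, lies within the 0.7 kcal/mol that covers eight cases of ten; the order of the two holds, with the 1,3-dioxolan-2-yl member the lower in electronic energy as in the zero-point-corrected energy.

How often such an estimate holds was counted on some computed cases of the class; for further cases it may hold less often.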